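`C[C:9]1(C)[O:5][CH:3]=[C:1]1c1cccc(C#N)c1>>C[C:9](C)=[C:1](c1cccc(C#N)c1)[CH:3]=[O:5]`

`C[C:9]1(C)[O:5][CH:3]=[C:1]1C(=O)C(F)(F)F>>C[C:9](C)=[C:1](C(=O)C(F)(F)F)[CH:3]=[O:5]`

The two reactions drawn here belong to one class: read from left to right, each is a four-electron ring opening of a 2H-oxete.

One group separates the two structures: the substituent on C1, which is a 3-cyanophenyl ring in the 3-cyanophenyl member and a trifluoroacetyl group in the trifluoroacetyl member. Every other atom of the two reactants is the same. Each reactant is a four-membered ring holding one oxygen atom and one carbon-carbon double bond. Within that ring, O5 is bonded to C3 and C9, C3 is doubly bonded to C1, and C1 is bonded to C9, which carries two methyl groups. In both reactions the O5-C9 bond breaks and the ring opens there. No bond forms between atoms that were unbonded. O5-C3 rises to a double bond, C1-C9 rises to a double bond, and C3-C1 drops to a single bond. The varied group therefore stands next to C9, an end of the breaking bond, on an atom that keeps all its neighbours. Each product is an open-chain unsaturated aldehyde: C3 is the aldehyde carbon, O5 its oxygen, and the new carbon-carbon double bond joins C1, bearing the varied group, to C9, bearing the two methyl groups.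

No lower barrier is named where the two lie within 1.0 kcal/mol; no structure is optimised anew for either level: the geometries are those of B3LYP-D3(BJ)/def2-SVP; for either member a barrier is the height above the reactant at its lowest located minimum; the numbers compared are electronic energies in the gas phase.

The 3-cyanophenyl member comes to a barrier of 24.0 kcal/mol at B3LYP-D3(BJ)/def2-SVP, the trifluoroacetyl member to one of 18.9 kcal/mol, a gap of 5.1 kcal/mol with the trifluoroacetyl member as the lower.

At B3LYP-D3(BJ)/def2-TZVP the calculation gives 22.3 kcal/mol for the 3-cyanophenyl member and 17.4 kcal/mol for the trifluoroacetyl member; the trifluoroacetyl member's is the lower by 4.9 kcal/mol.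

Going from B3LYP-D3(BJ)/def2-SVP to B3LYP-D3(BJ)/def2-TZVP, the barrier of the 3-cyanophenyl member moves by -1.7 kcal/mol, that of the trifluoroacetyl member by -1.5 kcal/mol: the gap (the trifluoroacetyl member's barrier less the 3-cyanophenyl member's) goes from -5.1 kcal/mol to -4.9 kcal/mol and so moves by 0.2 kcal/mol.

For the 368 pairs counted in this class, which 264 reactions make up, the same change of level moves a barrier by 1.8 kcal/mol in the median and a pair's gap by 0.3 kcal/mol, sizes without sign; eight of ten gaps move by 0.6 kcal/mol or less; 296 of the pairs have a gap that is called at B3LYP-D3(BJ)/def2-SVP: at B3LYP-D3(BJ)/def2-TZVP the order is kept in 291 of these, turned round in none and too close to call in 5; this pair is one of those counted.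

With a further pair of the class in view, what the gap is at B3LYP-D3(BJ)/def2-SVP serves as the estimate at B3LYP-D3(BJ)/def2-TZVP, and 0.6 kcal/mol is what eight of ten keep within; a barrier by itself moves by 1.8 kcal/mol in the median, at least twice as far as a gap (0.3 kcal/mol); how true either level is lies outside these numbers.

This pair's gap moves by 0.2 kcal/mol, within the 0.6 kcal/mol that eight of ten keep; the pair's order holds: the trifluoroacetyl member has the lower barrier at B3LYP-D3(BJ)/def2-SVP and at B3LYP-D3(BJ)/def2-TZVP.

How often such an estimate holds was counted on some computed cases of the class; for further cases it may hold less often.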